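`C/C=N/[CH2:1][N:4]([O-:6])[C:9]#[O+]`

The atoms that trade partners here are C1, N4 and C9, and at the transition state they make up a ring of three atoms. The reactant, `C/C=N/[CH2:1][N:4]([O-:6])[C:9]#[O+]`, carries a methylene carbon, C1, on the nitrogen N4. The same nitrogen holds the oxide oxygen O6, drawn with a negative formal charge, and the carbon C9, which is drawn with a triple bond to a positively charged oxygen. In the product, `C/C=N/[CH2:1][C:9](=O)[N:4]=[O:6]`, the methylene carbon is attached to C9, which is now a carbonyl carbon, and N4 is drawn with a double bond to O6. The imine arm on the other side of C1 is drawn the same in both structures.

Read off the drawings, the step is a shift of C1 from one neighbour to the next. C1-N4 breaks and C1-C9 forms, while C9 and N4 stay joined throughout. N4-O6 rises to a double bond.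

Several matters are left open by the drawings. Does the migrating carbon let go of N4 and take hold of C9 in the same stretch of the path, or does one bond change while the other waits? Where on the path does the energy reach its top? And how high is that top?

Two conventions are needed for what comes next. Throughout, by bond order is meant the Wiberg bond order in the IAO basis, by charge the IAO charge. As for energies, energies are given in electronic energy at B3LYP-D3(BJ)/def2-SVP in the gas phase, unless something else is named, and a barrier is counted from the minimum at the reactant end of the path.

The place to look is the methylene carbon and its two distances, one to the nitrogen it is leaving and one to the carbon it is moving to. Near the middle of the path the calculation locates the following situation: 51% into the stretch of the path in which the bonds change, the electronic energy at B3LYP-D3(BJ)/def2-SVP in the gas phase stands at 20.1 kcal/mol above the minimum at the reactant end of the path; C1-C9 is 2.36 Å long (bond order 0.12), C1-N4 is 2.07 Å long (0.33).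

The same two distances are worth reading again further toward the product end, beyond the top of the profile, where the transition state comes at 59% of the stretch of the path in which the bonds change. On the product side of it, 75% into the stretch of the path in which the bonds change, the electronic energy at B3LYP-D3(BJ)/def2-SVP in the gas phase stands at 17.5 kcal/mol above the minimum at the reactant end of the path; C1-C9 is 2.04 Å long (bond order 0.39), C1-N4 is 2.30 Å long (0.14).

The question of sequence has a direct computed answer: along the path C1-N4 changes before C1-C9.

There remains the height of the profile. The path itself has a barrier of 20.8 kcal/mol in electronic energy above the minimum at the reactant end of the path at B3LYP-D3(BJ)/def2-SVP in the gas phase. A single-point evaluation on the same geometries yields a barrier of 30.8 kcal/mol in electronic energy above the minimum at the reactant end of the path at ωB97M-V/def2-TZVP//B3LYP-D3(BJ)/def2-SVP in the gas phase.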